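In `COC(OC)[CH2:7][OH:3].CC(C)[CH:1]=[O:5]>>COC(OC)[CH:7]=[O:3].CC(C)[CH2:1][OH:5]`, the bonds to be made are H7-C1 and H3-O5, and the bonds to be broken are H7-C7 and O3-H3.

The step drawn here, read from left to right, is an uncatalysed transfer of two hydrogens from an alcohol to a carbonyl group.

What gives up the two hydrogens? The alcohol `COC(OC)[CH2:7][OH:3]` carries its hydroxyl group on C7, with O3 as the oxygen and H3 as its hydrogen. Besides O3, C7 bears H7, another hydrogen and a carbon that has two methoxy groups and one hydrogen.

What receives them? The aldehyde `CC(C)[CH:1]=[O:5]` has C1 double-bonded to O5, and C1 also bears one hydrogen and an isopropyl group.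

Which hydrogen goes where? H7 passes from carbon to carbon, from C7 to C1. H3 passes from oxygen to oxygen, from O3 to O5.

What do the two reacting centres become? C7-O3 rises to a double bond, and the alcohol becomes the aldehyde `COC([CH:7]=[O:3])OC`. C1-O5 drops to a single bond, and the aldehyde becomes the alcohol `CC(C)[CH2:1][OH:5]`, with O5 and H3 as its hydroxyl group.

The structures are the gas-phase ones throughout, and a solvent model is laid on them in single-point calculations; barriers are heights above the separated molecules; one level serves throughout, B3LYP-D3(BJ)/def2-SVP, and the energies are electronic. This step's barrier stands at 23.4 kcal/mol in a conductor-like polarizable continuum model of acetonitrile and at 22.7 kcal/mol in the SMD (solvation model based on density) continuum model of acetonitrile: a change of -0.7 kcal/mol. Across the 249 steps counted in this class, a median shift of -0.8 kcal/mol is found, and a span of -1.0 kcal/mol to -0.5 kcal/mol for eight of ten; this step, itself counted, lies within that span. When a further step of the class is taken up, the estimate of the barrier in the SMD model of acetonitrile is the value in the conductor-like model of acetonitrile less 0.8 kcal/mol; that estimate has a margin of 0.3 kcal/mol (so far does the span reach from its median); what the margin covers is the shift's spread among the counted steps, not a model's error. Carried out on this step, the rule gives 23.4 kcal/mol less 0.8 kcal/mol, that is 22.6 kcal/mol; the barrier computed in the SMD model of acetonitrile is 22.7 kcal/mol; the two lie 0.1 kcal/mol apart, inside the margin; with nothing taken off the gap would be 0.7 kcal/mol. On the same geometries the more reliable ωB97M-V/def2-TZVP puts this step's gas-phase barrier 8.5 kcal/mol higher than B3LYP-D3(BJ)/def2-SVP does.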